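`C[C@H:4]1[CH:2]=[C:3](c2ccccc2)[CH2:6][N:9]=[N:1]1`

You have a methyl group on C4 and a phenyl group on C3 in this drawing: `C[C@H:4]1[CH:2]=[C:3](c2ccccc2)[CH2:6][N:9]=[N:1]1>>C/[CH:4]=[CH:2]/[C:3](c1ccccc1)=[CH2:6].[N:9]#[N:1]`. What else sits at the reacting atoms? C2 carries one hydrogen and stands between C4 and C3, C6 is a methylene joined to C3 and to N9, and C4 is joined to N1. Count the ring as drawn and you get six atoms: C4, C2, C3, C6, N9 and N1.

Which bonds change? C4-N1 breaks and C6-N9 breaks. C4-C2 rises to a double bond, and C3-C6 rises to a double bond. C2-C3 drops to a single bond, and N9-N1 rises to a triple bond. As drawn, from left to right, this step is a retro-Diels-Alder loss of dinitrogen from a 3,6-dihydropyridazine to a diene.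

The saddle point and the minima on both sides were optimised at B3LYP-D3(BJ)/def2-SVP in gas phase, and every other level here is a single point on those geometries. Two questions are open for you. How high is the barrier at each level? And how far does each number lie from the one at the geometry's own level?

Unless something else is named, an energy here is an electronic energy at B3LYP-D3(BJ)/def2-SVP in the gas phase, and a barrier is counted from the reactant at its lowest located minimum. Your reference is a barrier in electronic energy above the reactant at its lowest located minimum at B3LYP-D3(BJ)/def2-SVP in the gas phase that comes to 9.1 kcal/mol. Now take the single points by name. One of them brings a barrier in electronic energy above the reactant at its lowest located minimum at B3LYP/6-31G(d)//B3LYP-D3(BJ)/def2-SVP in the gas phase that comes to 8.4 kcal/mol. The next, on the same basis set, brings a barrier in electronic energy above the reactant at its lowest located minimum at B3LYP-D3(BJ)/6-31G(d)//B3LYP-D3(BJ)/def2-SVP in the gas phase that comes to 8.3 kcal/mol. The remaining level, with another functional and another basis set, brings a barrier in electronic energy above the reactant at its lowest located minimum at ωB97X-D/6-311+G(d,p)//B3LYP-D3(BJ)/def2-SVP in the gas phase that comes to 13.1 kcal/mol.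

What about the two sides of the reaction? The step comes out with a -30.2 kcal/mol reaction energy in electronic energy between the separate, relaxed molecules of the two sides at B3LYP-D3(BJ)/def2-SVP in the gas phase. Beside it stands a -33.3 kcal/mol reaction energy in electronic energy between the separate, relaxed molecules of the two sides at B3LYP/6-31G(d)//B3LYP-D3(BJ)/def2-SVP in the gas phase. The next single point has a -29.4 kcal/mol reaction energy in electronic energy between the separate, relaxed molecules of the two sides at B3LYP-D3(BJ)/6-31G(d)//B3LYP-D3(BJ)/def2-SVP in the gas phase. The remaining one has a -32.6 kcal/mol reaction energy in electronic energy between the separate, relaxed molecules of the two sides at ωB97X-D/6-311+G(d,p)//B3LYP-D3(BJ)/def2-SVP in the gas phase.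

Now return to the barrier and take the levels in the same order. Going from B3LYP-D3(BJ)/def2-SVP to B3LYP/6-31G(d)//B3LYP-D3(BJ)/def2-SVP, in electronic energy in the gas phase, moves the barrier, counted from the reactant at its lowest located minimum, by 0.8 kcal/mol, which counts as about the same. Next, going from B3LYP-D3(BJ)/def2-SVP to B3LYP-D3(BJ)/6-31G(d)//B3LYP-D3(BJ)/def2-SVP, in electronic energy in the gas phase, moves the barrier, counted from the reactant at its lowest located minimum, by 0.8 kcal/mol, which counts as about the same. Finally, going from B3LYP-D3(BJ)/def2-SVP to ωB97X-D/6-311+G(d,p)//B3LYP-D3(BJ)/def2-SVP, in electronic energy in the gas phase, raises the barrier, counted from the reactant at its lowest located minimum, by 3.9 kcal/mol.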